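Let us start at the reactant end of the path, with both partners still whole and every bond as drawn. On the left of the board we have `CC[C:5]#[N+:9][O-:6]`, a chain in which an ethyl group sits on C5, C5 is triply bonded to N9, and N9 carries the positive formal charge beside the negative one on O6. On the right we have `O=C1CC[CH:3]=[C:2]1Br`, a five-membered ring ketone whose ring double bond joins C2 and C3. C2 carries the bromine and is the neighbour of the carbonyl carbon; C3 carries a hydrogen.

The product is `CC[C:5]1=[N:9][O:6][C@H:3]2CCC(=O)[C@@:2]12Br`. Reading it against the two partners, we see what has to happen. C5-C2 forms and O6-C3 forms. C5-N9 drops to a double bond, and C2-C3 drops to a single bond. So a new five-membered ring is fused onto the carbocycle, and C2 ends up bonded to four atoms other than hydrogen, the bromine among them.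

That leaves us with questions that the drawing alone does not settle. How high is the climb? Where on the path does the saddle point sit? And how do the carbon-carbon contact and the oxygen-carbon contact stand relative to each other as we move along?

We need two conventions on the board, and then we walk. For the energies, what follows is electronic energy at B3LYP-D3(BJ)/def2-SVP in the gas phase wherever nothing else is named, with each barrier counted from the complex of the two partners. For the bonds, the bond orders are of Wiberg's kind, in the IAO basis.

Now we move in from the reactant side and stop on the way up, watching the two gaps between the partners, from C5 to C2 and from O6 to C3. In the calculation, 27% into the stretch of the path in which the bonds change, the electronic energy at B3LYP-D3(BJ)/def2-SVP in the gas phase stands at 14.9 kcal/mol above the complex of the two partners; C5-C2 is 2.38 Å long (bond order 0.14), O6-C3 is 2.25 Å long (0.18).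

Where is the top from here? On this path, the transition state comes at 42% of the stretch of the path in which the bonds change. The reacting atoms there form a ring of five atoms, namely C5, N9, O6, C3 and C2. How far along is that in terms of the bonds themselves? The computed bond orders give the verdict: judged by how far the bond changes have come, the transition state is early.

What about the two new bonds relative to each other at that point? Here O6-C3 and C5-C2 are about equally far along at the transition state. And over the whole course, along the path the bonds change in one stage.

Let us write the height next to the saddle point. The optimised path has a 17.2 kcal/mol barrier in electronic energy above the complex of the two partners at B3LYP-D3(BJ)/def2-SVP in the gas phase. A single-point energy on the same geometries yields a 19.1 kcal/mol barrier in electronic energy above the complex of the two partners at ωB97M-V/def2-TZVP//B3LYP-D3(BJ)/def2-SVP in the gas phase.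

Then we go over the top and stop once more on the product side. The things to look at are the same two contacts, now as ring bonds of the new heterocycle, and the energy relative to our starting complex. At this stop, 76% into the stretch of the path in which the bonds change, the electronic energy at B3LYP-D3(BJ)/def2-SVP in the gas phase stands at 0.2 kcal/mol above the complex of the two partners; C5-C2 is 1.80 Å long (bond order 0.74), O6-C3 is 1.81 Å long (0.68).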